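Two bonds have to break in `CC(=O)N(C)[C:1]1=[C:4](C)[CH2:6][N:5]=[N:3][CH2:7]1>>CC(=O)N(C)[C:1]([C:4](C)=[CH2:6])=[CH2:7].[N:5]#[N:3]`: C6-N5 and C7-N3. No bond forms between atoms that were apart. Every other change happens between neighbours that are already joined, so the job here is to reshuffle bond orders around a ring.

Take the starting material, `CC(=O)N(C)[C:1]1=[C:4](C)[CH2:6][N:5]=[N:3][CH2:7]1`, atom by atom. It is a six-membered ring. Going round from C1, the ring runs C1, C4, C6, N5, N3, C7 and back to C1. C1 and C4 share the ring's carbon-carbon double bond. N5 and N3 share the nitrogen-nitrogen double bond, and that unit is held between two methylene carbons, C6 and C7. C4 carries a methyl group. C1 carries the amide nitrogen, which bears a methyl group and an acetyl group. The amide part has no bond on the list of changes, and it comes through the reaction as drawn untouched.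

Now the bookkeeping. Once C6-N5 and C7-N3 are gone, N5 and N3 leave as a unit, and N3-N5 becomes the triple bond of `N#N`. What stays behind is a chain of four carbons: C6, C4, C1, C7. C6-C4 rises to a double bond. C1-C7 rises to a double bond. C4-C1 drops to a single bond. So the single carbon-carbon double bond of the ring has given way to two double bonds at the ends of the chain, and the organic product, `[CH2:6]=[C:4](C)[C:1](=[CH2:7])N(C)C(C)=O`, is a diene with two methylene ends. The methyl group stays on C4 and the amide nitrogen stays on C1, and these two are now the inner carbons of the diene. The ring is gone on the product side: one ring has become two molecules. How high is the barrier to this loss of nitrogen?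

No structure was relaxed in a solvent: each number there rests on single points at the gas-phase geometries and is set against the gas phase; energies are electronic, at B3LYP-D3(BJ)/def2-SVP, the barrier counted from the minimum at the reactant end of the path; 0.5 kcal/mol or less counts as about the same. The calculation gives a barrier of 11.3 kcal/mol in the gas phase. In the conductor-like model acetonitrile raises the barrier by 2.3 kcal/mol and toluene raises it by 1.3 kcal/mol. In SMD acetonitrile raises the barrier by 3.1 kcal/mol and toluene raises it by 1.7 kcal/mol. The two continuum models part most for acetonitrile: SMD gives a barrier 0.8 kcal/mol higher than the conductor-like model. Charges are IAO charges. The labelled atoms are the ring carbons C1, C4, C6 and C7 and the ring nitrogens N3 and N5; at them C6-N5 and C7-N3 break, C6-C4 rises to a double bond, C1-C7 rises to a double bond, C4-C1 drops to a single bond, and N3-N5 becomes the triple bond of dinitrogen. At the transition state the labelled atoms bear about as much charge, signs aside, as at the reactant end of the path: within 0.10 e. In every 100 of the 8,461 steps computed alike whose labelled atoms bear about as much charge, signs aside, at the transition state, within 0.10 e, acetonitrile in the conductor-like model lowers the barrier in 54, raises it in 13 and leaves it about the same in 33: this step belongs to the 13 with the higher barrier; in SMD acetonitrile raises this step's barrier.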